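In `C[CH2:3][OH:8].FC(F)[C:9](c1cccc(C(F)(F)F)c1)=[O:2]>>C[CH:3]=[O:8].FC(F)[C@H:9](c1cccc(C(F)(F)F)c1)[OH:2]` H3-C9 and H8-O2 form, and H3-C3 and O8-H8 break. H3 leaves C3, the carbon that bears O8, and arrives at C9, the carbon that bears O2. H8 passes from O8 to O2. In the drawn products C3-O8 rises to a double bond and C9-O2 drops to a single bond. C9 carries a difluoromethyl group and a benzene ring, and that ring is the one thing varied. In the member drawn above it is 3-(trifluoromethyl)phenyl, with the trifluoromethyl group meta to C9. In the other member, which starts from `FC(F)[C:9](c1ccccc1Cl)=[O:2]`, it is 2-chlorophenyl, with the chlorine ortho to C9. The partner `CCO` is common to both reactions. The varied group therefore stands directly on an atom that gains a bond. What does the exchange of one ring for the other do to the barrier? What happens to each of the four bonds at the transition state, and where does each reaction end?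

For the energies, unless the sentence names something else, read every energy as electronic energy at ωB97M-V/def2-TZVP on geometries from B3LYP-D3(BJ)/def2-SVP in the gas phase and every barrier as measured from the separated molecules. In the calculation, going from the 2-chlorophenyl member to the 3-(trifluoromethyl)phenyl member raises the barrier in electronic energy above the separated molecules at ωB97M-V/def2-TZVP//B3LYP-D3(BJ)/def2-SVP in the gas phase by 3.0 kcal/mol, from 23.5 kcal/mol to 26.5 kcal/mol.

The varied ring stands on C9. The next bonds to ask about are H3-C9 and H3-C3, the two that carry H3 to that carbon. The optimised saddle point of the first member has 1.33 Å for H3-C9 and 1.22 Å for H8-O2 and 1.35 Å for H3-C3 and 1.17 Å for O8-H8 at the transition state of the 3-(trifluoromethyl)phenyl member. The second member has 1.33 Å for H3-C9 and 1.26 Å for H8-O2 and 1.36 Å for H3-C3 and 1.13 Å for O8-H8 at the transition state of the 2-chlorophenyl member. By bond order is meant the Wiberg bond order in the IAO basis, at B3LYP-D3(BJ)/def2-SVP. How far has each bond come at these two saddle points? The two members are about the same in the H3-C9 distance, the H3-C3 distance, the share of its change in bond order that H3-C9 has made, the share of its change in bond order that H8-O2 has made, the share of its change in bond order that H3-C3 has made and the share of its change in bond order that O8-H8 has made, all at the transition state. Within each member, H3-C3 and H3-C9 are about equally far along at the transition state of the 3-(trifluoromethyl)phenyl member, and at the transition state of the 2-chlorophenyl member, H3-C3 and H3-C9 are about equally far along.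

The remaining bonds lie one atom away from C9, at O2, and they carry H8 between the two oxygens. What do H8-O2 and O8-H8 show? On the forming side, H8-O2 at the transition state of the 3-(trifluoromethyl)phenyl member, 1.22 Å, is shorter than that bond at the transition state of the 2-chlorophenyl member, 1.26 Å, and on the breaking side, O8-H8 at the transition state of the 2-chlorophenyl member, 1.13 Å, is shorter than that bond at the transition state of the 3-(trifluoromethyl)phenyl member, 1.17 Å. As for progress within each member, at the transition state of the 3-(trifluoromethyl)phenyl member, H8-O2 and O8-H8 are about equally far along, and H8-O2 and O8-H8 are about equally far along at the transition state of the 2-chlorophenyl member. Between the two ends of the path, the transition state is central in both members.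

Each reaction gives `CC=O` beside its alcohol, `O[C@@H](c1cccc(C(F)(F)F)c1)C(F)F` in the one case and `O[C@@H](c1ccccc1Cl)C(F)F` in the other. By the computed energies, the reaction energy in electronic energy between the separate, relaxed molecules of the two sides at ωB97M-V/def2-TZVP//B3LYP-D3(BJ)/def2-SVP in the gas phase for the 3-(trifluoromethyl)phenyl member, -3.5 kcal/mol, is higher than that for the 2-chlorophenyl member, -7.3 kcal/mol. The calculation also yields a second pair of barriers, and here the barrier in electronic energy above the separated molecules at B3LYP-D3(BJ)/def2-SVP in the gas phase for the 2-chlorophenyl member, 14.0 kcal/mol, is lower than that for the 3-(trifluoromethyl)phenyl member, 17.6 kcal/mol.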